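Which bonds have to be made and broken in `COC(=O)[c:4]1c(=O)o[cH:6][cH:7][cH:3]1.FC(F)(F)C(F)(F)[CH:1]=[CH2:5]>>COC(=O)[C@@:4]12C(=O)O[C@@H:6]([CH:7]=[CH:3]1)[C@H:1](C(F)(F)C(F)(F)F)[CH2:5]2`, and how high is the barrier to that change?

As drawn, from left to right, this step is a Diels-Alder reaction of a 2-pyrone with an alkene. The bonds to make are C4-C5 and C6-C1, each joining one molecule to the other, and the drawing marks no bond as broken outright. C4-C5 links the ester-bearing carbon of the ring to the methylene end of the alkene. C6-C1 links the ring carbon next to oxygen to the alkene carbon that carries the fluorinated chain.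

Look at each partner in turn. The pyrone `COC(=O)[c:4]1[cH:3][cH:7][cH:6]oc1=O` is a six-membered ring of five carbons and one oxygen. Its ring oxygen is joined to C6 and to a carbonyl carbon, and that carbonyl carbon is joined to C4. C4 also bears the methyl ester group, while C3, C7 and C6 each bear a hydrogen. The diene is drawn with double bonds at C4-C3 and C7-C6, linked through C3-C7. In the alkene `[CH2:5]=[CH:1]C(F)(F)C(F)(F)F`, C1 bears a hydrogen and the pentafluoroethyl group, and C5 is a methylene end.

As the new bonds form, C4-C3, C7-C6 and C5-C1 each drop to a single bond, and C3-C7 rises to a double bond.

The product `COC(=O)[C@:4]12[CH:3]=[CH:7][C@H:6](OC1=O)[C@H:1](C(F)(F)C(F)(F)F)[CH2:5]2` holds a new six-membered carbon ring, C4, C5, C1, C6, C7 and C3, bridged across C4 and C6 by the carbonyl carbon and the ring oxygen. C4 now bears four carbons, and C1 bears C5, C6, a hydrogen and the pentafluoroethyl group.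

Both barriers count from the separated molecules, at B3LYP-D3(BJ)/def2-SVP, with geometries and harmonic frequencies of that level, as ideal gases at 298.15 K and 1 atm each; in this class two molecules meet at the saddle point. To reach a free energy of activation the electronic barrier is corrected for zero-point energy, for thermal enthalpy and, through minus the temperature times its change, for entropy. This step's barrier: 13.8 kcal/mol in electronic energy, 29.8 kcal/mol in free energy; the correction is +16.0 kcal/mol. +15.3 kcal/mol is the entropy term by itself: where two molecules moved and turned freely, one unit does so at the saddle point, and the rest has become vibration. +15.5 kcal/mol is the median correction over 180 of the class's steps, and +14.8 kcal/mol to +16.3 kcal/mol holds four in five of them; the step told here lies inside that range. Adding 15.5 kcal/mol to the electronic barrier of each of these steps gave the one in free energy to within 0.8 kcal/mol in at least four cases in five: the margin to keep. Here: 13.8 kcal/mol plus 15.5 kcal/mol makes 29.3 kcal/mol, against 29.8 kcal/mol computed: 0.5 kcal/mol apart, inside the margin.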